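`C[C-:1](O)[NH+:8]=[CH2:7].O[CH3:3]`

Two bonds have to be made, C1-C3 and C7-H3, and one has to be broken, C3-H3. The reaction is `C[C-:1](O)[NH+:8]=[CH2:7].O[CH3:3]>>C[C:1](O)([NH:8][CH3:7])[CH2:3]O`. In `C[C-:1](O)[NH+:8]=[CH2:7]` the carbon C1 carries a formal negative charge, a methyl group and a hydroxyl group; its neighbour N8 carries the formal positive charge and is drawn with a double bond to the methylene carbon C7. The partner `O[CH3:3]` offers the carbon C3, which holds a hydroxyl group and the hydrogen H3. In the product `C[C:1](O)([NH:8][CH3:7])[CH2:3]O` the formal charges are gone: C1 is bonded to C3, the former H3 sits on C7 as part of a methyl group, and N8 is an amine nitrogen between C1 and C7. The three atoms C1, N8 and C7 thus take up both fragments of one carbon-hydrogen bond, the carbon at one end and the hydrogen at the other.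

The saddle point and the minima on both sides were optimised at B3LYP-D3(BJ)/def2-SVP in the gas phase; every other level named below is a single point on those structures. How high is the barrier of this step, and by how much does the number differ from one level to another? A convention is needed at this point: energies are given in electronic energy at B3LYP-D3(BJ)/def2-SVP in the gas phase, unless something else is named, and a barrier is counted from the separated molecules.

The shifts are taken before the barriers. The closest relative of the geometry's own level is the one that lacks only the dispersion term, and at B3LYP-D3(BJ)/def2-SVP, in electronic energy, the D3(BJ) dispersion term lowers the barrier, counted from the separated molecules, by 5.8 kcal/mol. Next in line is a level with another name and another basis set: in electronic energy in the gas phase, the change from B3LYP-D3(BJ)/def2-SVP to M06-2X/def2-TZVP//B3LYP-D3(BJ)/def2-SVP raises the barrier, counted from the separated molecules, by 5.5 kcal/mol. For the last level, in electronic energy in the gas phase, the change from B3LYP-D3(BJ)/def2-SVP to ωB97M-V/def2-TZVP//B3LYP-D3(BJ)/def2-SVP raises the barrier, counted from the separated molecules, by 3.9 kcal/mol.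

Now the barriers themselves, in the same order. The optimisation level itself yields a barrier of 15.0 kcal/mol in electronic energy above the separated molecules at B3LYP-D3(BJ)/def2-SVP in the gas phase. The single point with the dispersion term left out yields a barrier of 20.7 kcal/mol in electronic energy above the separated molecules at B3LYP/def2-SVP//B3LYP-D3(BJ)/def2-SVP in the gas phase. The calculation then finds a barrier of 20.5 kcal/mol in electronic energy above the separated molecules at M06-2X/def2-TZVP//B3LYP-D3(BJ)/def2-SVP in the gas phase. The series closes with a barrier of 18.9 kcal/mol in electronic energy above the separated molecules at ωB97M-V/def2-TZVP//B3LYP-D3(BJ)/def2-SVP in the gas phase.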